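`COC(=O)c1ccc([C@H:5]2[CH:6]=[CH:2][CH2:4][C:8](=O)[O:7]2)cc1>>COC(=O)c1ccc(/[CH:5]=[CH:6]/[CH:2]=[CH2:4])cc1.O=[C:8]=[O:7]`

`N#Cc1ccc([C@@H:5]2[CH:6]=[CH:2][CH2:4][C:8](=O)[O:7]2)cc1>>N#Cc1ccc(/[CH:5]=[CH:6]/[CH:2]=[CH2:4])cc1.O=[C:8]=[O:7]`

The two reactions drawn here belong to one class: read from left to right, each is a retro-hetero-Diels-Alder loss of carbon dioxide from a 3,6-dihydro-2-pyranone to a diene.

The single change between the two structures is the group on C5: the 4-(methoxycarbonyl)phenyl member carries a benzene ring with a methyl ester group, and the 4-cyanophenyl member carries a benzene ring with a cyano group. Each starting molecule is built on a ring of six atoms, five carbons and one oxygen. Going round it from the oxygen O7, we meet C5, which bears the aryl group and one hydrogen, then C6 and C2, joined by the ring double bond, then the methylene C4, then the carbonyl carbon C8, which closes back onto O7.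

In both members two ring bonds break: C4-C8 and C5-O7. The remaining ring bonds change their drawn type: C2-C6 drops to a single bond, while C4-C2, C6-C5 and O7-C8 each rise to a double bond.

C5 is an atom that loses a bond, and the benzene ring is attached directly to it. The ester group or the cyano group stands on the ring carbon para to the one bonded to C5, and neither is bonded to a reacting atom.

Each member gives two products. C8 and O7, with the carbonyl oxygen on C8, come away as carbon dioxide. C5, C6, C2 and C4 remain as an open-chain diene, with a methylene end at C4 and the substituted benzene ring on C5.

The zero of both barriers is the reactant at its lowest located minimum; both kinds of energy rest on the geometries computed at B3LYP-D3(BJ)/def2-SVP, and the harmonic frequencies are computed there too; which barrier is the lower is said only for gaps over 1.0 kcal/mol; the level and the medium stay the same throughout: B3LYP-D3(BJ)/def2-SVP, in the gas phase; for the free energies every molecule counts as an ideal gas at 1 atm and 298.15 K. The 4-(methoxycarbonyl)phenyl member comes to a barrier of 31.4 kcal/mol in electronic energy, the 4-cyanophenyl member to one of 32.2 kcal/mol; at 0.8 kcal/mol apart the two are too close to call. In free energy, the 4-(methoxycarbonyl)phenyl member has a barrier of 29.6 kcal/mol and the 4-cyanophenyl member one of 31.3 kcal/mol; the 4-(methoxycarbonyl)phenyl member's is the lower by 1.7 kcal/mol. The barriers move by -1.8 kcal/mol for the 4-(methoxycarbonyl)phenyl member and by -0.9 kcal/mol for the 4-cyanophenyl member between electronic energy and free energy; the 4-cyanophenyl member's barrier less the 4-(methoxycarbonyl)phenyl member's makes a gap of +0.8 kcal/mol before the change and of +1.7 kcal/mol after, a move of 0.9 kcal/mol. Taking the counted pairs of the class together, 387 pairs of 306 reactions, 2.1 kcal/mol is the median size of a barrier's move and 0.5 kcal/mol that of a gap's; eight of ten gaps move by 1.1 kcal/mol or less; where the gap is called in electronic energy, in 267 pairs, the order holds in free energy in 242, turns in 1 and is too close to call in 24; this pair is one of those counted. As for a further pair of this class, the gap in free energy is estimated as the gap in electronic energy, plus or minus 1.1 kcal/mol in eight cases of ten; against a gap's 0.5 kcal/mol, a barrier's own median move is 2.1 kcal/mol: twice as much or more; the 1.1 kcal/mol comes from the spread of the gaps' moves and holds nothing of the error of the harmonic treatment. The gap of this pair moves by 0.9 kcal/mol, which lies within the 1.1 kcal/mol of eight in ten; in electronic energy the two are too close to call; in free energy the 4-(methoxycarbonyl)phenyl member has the lower barrier.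

How often such an estimate holds was counted on some computed cases of the class; for further cases it may hold less often.

Outside that comparison, on the same geometries, the more reliable ωB97M-V/def2-TZVP gives electronic barriers of 38.7 kcal/mol for the 4-(methoxycarbonyl)phenyl member and 39.5 kcal/mol for the 4-cyanophenyl member.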